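Look at the groups on the reacting atoms in `[CH:4]#[N+:8][NH-:6].C[C:1](c1ccoc1)=[O:5]>>C[C@:1]1(c2ccoc2)[NH:6][N:8]=[CH:4][O:5]1`. As drawn, from left to right, this step is a 1,3-dipolar cycloaddition of a nitrile imine to a carbonyl group. What sits on those atoms in the nitrile imine? C4 carries one hydrogen and a triple bond to N8, N8 carries the formal positive charge, and N6, bonded to N8, carries one hydrogen and the formal negative charge. And in the partner? That molecule is a ketone: C1 carries a double bond to O5, a methyl group and a furan ring, joined through a ring carbon that has no bond to the ring oxygen. Which bonds change? Two bonds form: C4-O5 forms between the carbon end of the nitrile imine and the carbonyl oxygen, and N6-C1 forms between the nitrogen end and the carbonyl carbon. O5-C1 drops to a single bond, and C4-N8 drops to a double bond. What do you get? You get a neutral product with a five-membered ring of O5, C1, N6, N8 and C4. C1 is drawn there as a stereocentre, bearing the methyl group, the furan ring, N6 and O5. The barriers told here are electronic energies, all at B3LYP-D3(BJ)/def2-SVP; a solvent model enters by single points alone, on the geometries optimised in the gas phase; the zero of every barrier is the separated molecules. This step's barrier stands at 7.5 kcal/mol in the gas phase and at 11.7 kcal/mol in a conductor-like polarizable continuum model of acetonitrile: a change of +4.2 kcal/mol. Taking the 54 counted steps of the class together, the shifts centre on a median of +2.9 kcal/mol, with eight of ten inside +1.8 kcal/mol to +4.0 kcal/mol; this step belongs to those counted and lies above that span. As for a further step of this class, the class's rule gives that step's barrier in the conductor-like model of acetonitrile as the one in the gas phase plus 2.9 kcal/mol, in most cases within 1.1 kcal/mol (so far does the span reach from its median); what the margin covers is the shift's spread among the counted steps, not a model's error. Taking this step as the case, 7.5 kcal/mol plus 2.9 kcal/mol is 10.4 kcal/mol; computed in the conductor-like model of acetonitrile, the barrier is 11.7 kcal/mol, a distance of 1.3 kcal/mol, outside the margin; had nothing been added, 4.2 kcal/mol would lie between the two.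

How often such an estimate holds was counted on some computed cases of the class; for further cases it may hold less often.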